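`[CH2:2]=[NH+:5][CH2-:4].CC(C)(C)[CH:7]=[CH2:9]>>CC(C)(C)[C@@H:7]1[CH2:4][NH:5][CH2:2][CH2:9]1`

`[CH2:2]=[NH+:5][CH2-:4].COC[CH:7]=[CH2:9]>>COC[C@@H:7]1[CH2:4][NH:5][CH2:2][CH2:9]1`

One class holds both reactions shown: taken from left to right as drawn, either one is a 1,3-dipolar cycloaddition of an azomethine ylide to an alkene.

One group differs between the two reactions: C7 carries a tert-butyl group in the tert-butyl member and a methoxymethyl group in the methoxymethyl member. On the left-hand side of each reaction stand two separate molecules. One is the azomethine ylide, with N5 between the carbons C2 and C4, a formal plus charge on N5 and a formal minus charge on C4. The other is the alkene, with C7 doubly bonded to C9. On the right-hand side stands one neutral molecule, a ring of five atoms with the sequence C7, C4, N5, C2, C9. Two bonds form, C2-C9 and C4-C7. C2-N5 drops to a single bond, and so does C9-C7. The changed group sits directly on C7 on both sides, on an atom whose bonds change.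

Lower means more negative or less positive, and a lower member is named only where the two differ by more than 1.0 kcal/mol; at neither level is a structure relaxed again: reactants and products stand as optimised at B3LYP-D3(BJ)/def2-SVP; the reaction energies compared are electronic ones, for the gas phase; for both members the reaction energy is taken between the separate, relaxed molecules of the two sides, right-hand side less left-hand side.

The tert-butyl member's reaction energy at M06-2X/def2-TZVP amounts to -68.8 kcal/mol, the methoxymethyl member's to -70.7 kcal/mol: the methoxymethyl member is lower in reaction energy by 1.9 kcal/mol.

For the reaction energy at ωB97M-V/def2-TZVP the calculation returns -72.1 kcal/mol for the tert-butyl member and -73.9 kcal/mol for the methoxymethyl member; the methoxymethyl member's reaction energy is the lower of the two, by 1.8 kcal/mol.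

The difference, the methoxymethyl member's reaction energy less the tert-butyl member's, is what a formal exchange would cost or give: the methoxymethyl member's reaction forwards together with the tert-butyl member's backwards.

On going from M06-2X/def2-TZVP to ωB97M-V/def2-TZVP the reaction energy of the tert-butyl member shifts by -3.3 kcal/mol, the one of the methoxymethyl member by -3.2 kcal/mol; the difference was -1.9 kcal/mol and becomes -1.8 kcal/mol: a change of 0.1 kcal/mol.

The count for this class covers 603 pairs built from 487 reactions: one reaction energy shifts by 4.4 kcal/mol and a pair's difference by 0.3 kcal/mol (median sizes); in eight pairs out of ten the difference changes by 0.7 kcal/mol at most; a lower member can be named at M06-2X/def2-TZVP in 473 pairs: at ωB97M-V/def2-TZVP the same member is lower in 445, the other in none, and the call is too close in 28; this pair was itself counted for the class.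

If a pair is a new one of this class, take the difference as it stands at M06-2X/def2-TZVP and use that value at ωB97M-V/def2-TZVP: eight pairs out of ten stay within 0.7 kcal/mol; the ranking is kept in 445 of 473 ranked pairs; a difference changes by 0.3 kcal/mol in the median, a reaction energy on its own shifts by 4.4 kcal/mol: at least twice as much; the 0.7 kcal/mol reflects how the differences scatter, not how accurate either level is.

The rule, applied to this pair, misses by 0.1 kcal/mol, within the 0.7 kcal/mol allowed; the ranking is the same both times: the methoxymethyl member lies lower at M06-2X/def2-TZVP and at ωB97M-V/def2-TZVP.

How often such an estimate holds was counted on some computed cases of the class; for further cases it may hold less often.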